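`c1cc[cH:2][c:5]2[n:8]([c:1](n(c21)CC)=[O:3])-[c:9]1[c:10]([O:7]C)ccc[cH:4]1`

The molecule joins a benzene ring fused to a cyclic urea, a benzimidazolone, to a second benzene ring through a single bond from the urea nitrogen N8 to C9, and the other urea nitrogen carries an ethyl group: `c1cc[cH:2][c:5]2[n:8]([c:1](n(c21)CC)=[O:3])-[c:9]1[c:10]([O:7]C)ccc[cH:4]1`, an ethyl methoxyphenyl benzimidazolone.

The structures and energies stem from a neural network potential named OrbMol v2. The bond N8-C9 is the moving part, and turning it carries the methoxyphenyl ring across the face of the fused system. The step is a rotation around the bond that joins two aromatic rings, by way of the flat form. Next to the axis, C5 belongs to a fused ring, C1 bears a carbonyl oxygen, C10 bears a methoxy group and C4 bears a hydrogen. H2 sits on the ring carbon bonded to C5, H4 sits on C4, O3 is the carbonyl oxygen on C1, and O7 is the methoxy oxygen on C10.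

The drawing leaves several questions open. Which atoms pass each other at the top? How far do the ring planes turn? How tight do the hydrogen pair and the oxygen pair become? What does the passage cost?

At the top C5 faces C4 and C1 faces C10. A second flat form, C5 beside C10, was left out. The angle between the two ring planes moves from about 70° through 6° at the top to about 70°. The torsion C5-N8-C9-C10 measures -174° at the top. The linkage between the rings can be read at N8. N8-C9 is 1.42 Å at the outset, 1.44 Å at the top and 1.42 Å at the finish. At the outset the angle C1-N8-C9 is 123°, at the top 129°, at the finish 124°. Each edge of the passage has its own contact. Where C5 passes C4, H2···H4 closes to 1.80 Å at the top. At the top, where C1 meets C10, O3···O7 is down to 2.49 Å.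

Counting starts at the starting minimum, with gas-phase electronic energy, save where noted. The passage costs a 22.6 kcal/mol barrier in electronic energy. One initial conformer lies behind the barrier. The calculation gives 23.7 kcal/mol as the free energy of activation at 298 K (low modes after Grimme). The potential approximates ωB97M-V with def2-TZVPD. Every bond present at the outset is present at the finish, and both points share one drawing. End minus start is 0.0 kcal/mol in electronic energy, too little to call one the lower. In free energy at 298 K the end lies at 0.1 kcal/mol against the start.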